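How far along its path does the saddle point of this step lie, and does the step go with its class?

Let us start at the reactant end of the path, before any bond has started to change, and put the reaction down as drawn: `O=C(C(F)(F)F)[C:2]1=[CH:3][C@H:7](c2ccccc2)[S:6](=O)(=O)[CH2:5]1>>O=C(C(F)(F)F)[C:2](/[CH:3]=[CH:7]\c1ccccc1)=[CH2:5].O=[S:6]=O`. As drawn, from left to right, this step is a cheletropic loss of sulfur dioxide from a 3-sulfolene to a diene.

Read the reactant atom by atom. It is a five-membered ring made of C2, C3, C7, S6 and C5. S6 is the sulfur of a sulfonyl group: it carries two oxygens, each drawn with a double bond, and its two ring neighbours are C7 and C5. C2 and C3 are joined by the one carbon-carbon double bond of the ring. C3 carries one hydrogen. C5 is a methylene carbon standing between S6 and C2. C7 is a stereocentre, and its four neighbours are one hydrogen, the phenyl group, S6 and C3. C2 has no hydrogen; outside the ring it carries a trifluoroacetyl group, a ketone carbonyl with a trifluoromethyl group on its other side.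

Now go to the right-hand side of the arrow, where two molecules stand. One is sulfur dioxide: S6 with its two oxygens, bonded to no carbon. The other is an open chain of four carbons, running C5, C2, C3, C7. C5 is now a methylene end. C2 still bears the trifluoroacetyl group, and C7 still bears the phenyl group and its hydrogen.

Between these two ends, two bonds break: C7-S6 and C5-S6. No bond forms between atoms that were unbonded in the reactant. The three carbon-carbon links of the chain change their order instead. C7-C3 rises to a double bond. C2-C5 rises to a double bond. C3-C2 drops to a single bond.

The two carbons bonded to S6 are unlike as drawn: C7 bears the phenyl group and one hydrogen, C5 bears two hydrogens. The trifluoroacetyl group stands on C2, which is bonded to C5 and to C3.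

A bond's progress is the share made of its change in Wiberg bond order from end to end of the path; the energies, electronic, in the gas phase, at B3LYP-D3(BJ)/def2-SVP, count from the minimum at the reactant end of the path. 18.1 kcal/mol up to the saddle point, +2.0 kcal/mol from end to end of the path. At the saddle point C7-S6 measures 2.56 Å (bond order 0.21) and C5-S6 measures 2.21 Å (bond order 0.40). 58%: so far, on the mean, the two breaking bonds have come at the saddle point; over 408 steps of the class, computed alike, the median is 54%, and the middle eight tenths run from 50% to 58%: this step lies at the upper edge of that span, within a point of its end. Of these steps the half with a reaction energy of +1.1 kcal/mol or under has its saddle points at a median of 54%, the other half at 55%: within a point of each other: in this class the two halves do not part; this step is of the half with the higher reaction energies. Its class beside two others computed alike, in the order of their median reaction energies; each gives that median and the median of how far the bonds have come at the saddle points: a 1,3-dipolar cycloaddition of a sulfine (a thiocarbonyl oxide) to an alkyne, 405 steps: -57.5 kcal/mol, 30%; a cycloreversion of a primary ozonide to a carbonyl oxide and a carbonyl compound, 32 steps: -10.1 kcal/mol, 54%; this step's class, 408 steps: +1.1 kcal/mol, 54%. On a next step of this step's class allow for 4 points to either side of the class's median: eight of ten or more of its steps lie within that. With the geometries unchanged, a better level, ωB97M-V/def2-TZVP, gives this step a barrier of 33.4 kcal/mol. For steps of this kind ωB97M-V/def2-TZVP puts the reaction energy about 13 kcal/mol higher than B3LYP-D3(BJ)/def2-SVP does, which would make it about +15 kcal/mol for this step. At ωB97M-V/def2-TZVP the median reaction energy for this step's class would be about +14 kcal/mol in place of +1.1 kcal/mol. At ωB97M-V/def2-TZVP the median reaction energy for the 1,3-dipolar cycloaddition of a sulfine to an alkyne would be about -50 kcal/mol in place of -57.5 kcal/mol.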